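The forecaster had the structures, the list of bonds that change, the level and the medium, and it had none of the calculation's numbers. It could not see a length, a charge or an energy at any point on the path.

The reaction as drawn is `CC(=O)Oc1cccc[c:4]1[C:3](=O)[N:7]=[N+:9]=[N-:8]>>CC(=O)Oc1cccc[c:4]1[N:7]=[C:3]=O.[N:9]#[N:8]`. The step drawn here, read from left to right, is a Curtius rearrangement. On the left, C3 bears the carbonyl oxygen, the ring carbon C4 and the chain of three nitrogens N7, N9 and N8. The six-membered ring also carries the oxygen of an acetate ester on the ring carbon next to C4. On the right, N7 is bonded to both C4 and C3, and N9 and N8 have left as dinitrogen. Read from the two sides, C4-N7 forms, C4-C3 breaks and N7-N9 breaks, while C3-N7 rises to a double bond and N9-N8 to a triple bond.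

How high should the barrier be? The forecaster reasoned that a ring would migrate more readily than a saturated carbon. It argued that the ring carbon would deliver its pi electrons to N7 as the nitrogen-nitrogen bond loosened. The neighbouring ester group was expected to dampen that help slightly. The forecaster thought the gain from releasing dinitrogen would be only partly felt at the transition state. It expected a barrier somewhat below that of an acyl azide with a saturated group on the carbonyl carbon.

What should the saddle point look like? The forecaster expected N7-N9 to be stretched but unbroken there. It expected the new bond from C4 to N7 to be only beginning and still long. The forecaster concluded that the transition state would be central, with the nitrogen cleavage advanced and the migration of the ring still incomplete.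

What height does the calculation give? A convention comes with the answer: the level is ωB97M-V/def2-TZVP//B3LYP-D3(BJ)/def2-SVP in the gas phase and the energies are given in free energy (low modes after Grimme, 1 M), unless something else is named; a barrier is counted from the reactant at its lowest located minimum. On the question of the surroundings, going from the gas phase to a conductor-like polarizable continuum model of acetonitrile at B3LYP-D3(BJ)/def2-SVP, in electronic energy, lowers the barrier, counted from the reactant at its lowest located minimum, by 1.9 kcal/mol. With toluene as the continuum, going from the gas phase to the SMD (solvation model based on density) continuum model of toluene at B3LYP-D3(BJ)/def2-SVP, in electronic energy, moves the barrier, counted from the reactant at its lowest located minimum, by 0.4 kcal/mol, which counts as about the same. Keeping the structures of the saddle point and of the minima on both sides as B3LYP-D3(BJ)/def2-SVP gave them, the barrier in free energy (low modes after Grimme, 1 M) above the reactant at its lowest located minimum in the gas phase is 35.4 kcal/mol at B3LYP-D3(BJ)/def2-SVP, 29.8 kcal/mol at B3LYP/6-31G(d), 29.2 kcal/mol at B3LYP-D3(BJ)/def2-TZVP, 31.3 kcal/mol at ωB97X-D/def2-TZVP and 26.6 kcal/mol at ωB97M-V/def2-TZVP. The blind forecast of 27.0 kcal/mol for the barrier in free energy (low modes after Grimme, 1 M) above the reactant at its lowest located minimum at ωB97M-V/def2-TZVP//B3LYP-D3(BJ)/def2-SVP in the gas phase came out 0.4 kcal/mol too high, which counts as a hit.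

What does the step as a whole come to? The two sides are separated by a reaction energy in free energy (low modes after Grimme, 1 M) between the separate, relaxed molecules of the two sides at ωB97M-V/def2-TZVP//B3LYP-D3(BJ)/def2-SVP in the gas phase that comes to -66.3 kcal/mol.

Where do the atoms stand at the saddle point? Start with the nitrogen chain. The path begins with N7-N9 at 1.24 Å at the reactant end of the path, and the optimised saddle point has N7-N9 at 1.78 Å at the transition state. The forecast of 1.75 Å for N7-N9 came out 0.03 Å too short, which counts as a hit.

The bond that the ring carbon is making comes next. The optimised structure has C4-N7 at 2.12 Å. The forecast of 2.10 Å for C4-N7 came out 0.02 Å too short, which counts as a hit. The path ends with C4-N7 at 1.39 Å at the product end of the path.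

And the bond that the ring carbon is leaving? Here the path has C4-C3 at 1.48 Å at the reactant end of the path, and the saddle point has C4-C3 at 1.55 Å at the transition state.

What do the lengths look like when counted as bonding? A measure is needed for that: the charges are IAO charges and the bond orders are of Wiberg's kind, in the IAO basis, at B3LYP-D3(BJ)/def2-SVP. The saddle point carries a bond order of 0.19 for C4-N7 at the transition state, a bond order of 0.81 for C4-C3 and a bond order of 0.49 for N7-N9. Beside these stand a bond order of 1.42 for C3-N7 and a bond order of 2.86 for N9-N8.

How is charge placed on the two nitrogens that part? On N9 the calculation has a charge of 0.36 e on N9 at the reactant end of the path and then a charge of 0.15 e on N9 at the transition state. On N7 it has a charge of -0.32 e on N7 at the reactant end of the path and then a charge of -0.25 e on N7 at the transition state.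

How far has each bond come, and what is the shape of the path? C4-N7 has covered 17% of the way to its product bond order, and C4-C3 has covered 22% of the way to its product bond order. N7-N9 has covered 66% of the way to its product bond order. Along the path C4-N7 lags behind N7-N9, and along the path N7-N9 changes before C4-C3. The path has a single stage. On average the three forming and breaking bonds stand at 35% of their change in bond order at the transition state. The calculation also assigns a synchronicity of 0.55 at the transition state. On the look of the saddle point, the blind forecast that the transition state would be central does not hold: the saddle point is early.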